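The reaction as drawn carries its substituents on one molecule alone: `[CH2:8]=[N+:4]=[N-:2].COC(=O)[C:3](CO)=[CH2:1]>>COC(=O)[C@:3]1(CO)[N:2]=[N:4][CH2:8][CH2:1]1`. The step drawn here, read from left to right, is a 1,3-dipolar cycloaddition of a diazo compound to an alkene. The diazo compound, `[CH2:8]=[N+:4]=[N-:2]`, is the unsubstituted parent of its family. C8 bears two hydrogens and nothing else beyond its drawn double bond to N4, which carries the formal positive charge, and N4 is joined in turn to the terminal N2, which carries the formal negative charge. The alkene, `[CH2:1]=[C:3](CO)C(=O)OC`, has all its substituents at one end. C1 is a methylene end with two hydrogens. C3 bears no hydrogen: it carries a methyl ester group and a hydroxymethyl group, and the carbonyl carbon and the hydroxymethyl carbon are each bonded directly to this reacting atom. The hydroxyl oxygen and the carbonyl oxygen stand two bonds away from C3, and neither takes part in any bond change as drawn. Two bonds form between the molecules. The new bond C8-C1 joins the diazo carbon to the methylene end of the alkene, and the new bond N2-C3 joins the terminal nitrogen to the substituted carbon. In the same step, C8-N4 drops to a single bond and C1-C3 drops to a single bond, while N4-N2 is drawn as a double bond on both sides of the arrow. The drawn structures give connectivity and no timing for the two new bonds. The product, `COC(=O)[C@@:3]1(CO)[CH2:1][CH2:8][N:4]=[N:2]1`, holds a new ring of five atoms, closed through C3, N2, N4, C8 and C1, and carries no formal charge. C3 now bears the ester and hydroxymethyl groups beside its two ring bonds, and the drawing specifies one configuration at this centre. Electronic energies in the gas phase, barriers from the separated molecules; both levels on geometries from B3LYP-D3(BJ)/def2-SVP. Between M06-2X/def2-TZVP and ωB97M-V/def2-TZVP this step's barrier moves by -0.9 kcal/mol: from 11.1 kcal/mol to 10.2 kcal/mol. That move has a median of -1.5 kcal/mol in its class (633 steps computed alike) and runs from -2.0 kcal/mol to -0.9 kcal/mol in eight of ten: this step lies at the upper edge of that span. For a next step of this class computed alike: add the class's median to the barrier at M06-2X/def2-TZVP and allow for 0.6 kcal/mol: so near the sum came to the barrier at ωB97M-V/def2-TZVP in eight of ten or more of these steps. On this step itself 11.1 kcal/mol with the median added gives 9.6 kcal/mol, 0.6 kcal/mol from the 10.2 kcal/mol at ωB97M-V/def2-TZVP: within that allowance.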